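The bonds to make and break can be read from `CNC(=O)[C@H:6]([CH3:8])[O:9][C:3](SC)=[S:5]>>CNC(=O)[CH:6]=[CH2:8].CS[C:3](=[O:9])[SH:5]`: H8-S5 forms, while H8-C8 and C6-O9 break. The step drawn here, read from left to right, is a Chugaev elimination.

Look at what the drawing asks for. The starting material has a carbon-sulfur double bond at C3, with a methylthio group on the same carbon, and O9 ties C3 to C6. C6 also holds the methylamide group and the methyl carbon C8. As H8 moves from C8 to S5, C3-S5 drops to a single bond and O9-C3 rises to a double bond. C8-C6 rises to a double bond, which gives the acrylamide `[CH2:8]=[CH:6]C(=O)NC`. The other product is `CS[C:3](=[O:9])[SH:5]`, with the former H8 now on S5. The reacting atoms H8, C8, C6, O9, C3 and S5 form a ring of six atoms at the transition state. Its shape is s-cis: the non-reacting carbonyl group on C6 has its oxygen on the same side of its bond to C6 as the forming double bond C8-C6.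

For anyone planning this step, the questions are plain. How high is the pass? Which figure is meant when someone quotes the barrier? How far does that figure move if the energy is counted another way, or if another method is used on the same structures?

One convention comes before any figure: unless something else is named, an energy here is an electronic energy at ωB97M-V/def2-TZVP on geometries from B3LYP-D3(BJ)/def2-SVP in the gas phase, and a barrier is counted from the reactant at its lowest located minimum.

On that basis the climb comes out as a 43.9 kcal/mol barrier in electronic energy above the reactant at its lowest located minimum at ωB97M-V/def2-TZVP//B3LYP-D3(BJ)/def2-SVP in the gas phase. Zero-point energy is the vibrational energy that a molecule keeps even at absolute zero. With it included, the calculation has a 40.0 kcal/mol barrier in electronic energy with zero-point energy above the reactant at its lowest located minimum at ωB97M-V/def2-TZVP//B3LYP-D3(BJ)/def2-SVP in the gas phase. Enthalpy is the next rung, and there the step shows a 39.8 kcal/mol barrier in enthalpy above the reactant at its lowest located minimum at ωB97M-V/def2-TZVP//B3LYP-D3(BJ)/def2-SVP in the gas phase. Free energy in the harmonic treatment gives a 40.0 kcal/mol barrier in free energy (harmonic, 1 atm) above the reactant at its lowest located minimum at ωB97M-V/def2-TZVP//B3LYP-D3(BJ)/def2-SVP in the gas phase. Written for the other standard state, the same treatment gives a 40.0 kcal/mol barrier in free energy (harmonic, 1 M) above the reactant at its lowest located minimum at ωB97M-V/def2-TZVP//B3LYP-D3(BJ)/def2-SVP in the gas phase. With the low modes handled separately, the figure becomes a 40.3 kcal/mol barrier in free energy (low modes after Grimme, 1 atm) above the reactant at its lowest located minimum at ωB97M-V/def2-TZVP//B3LYP-D3(BJ)/def2-SVP in the gas phase. The standard state changes once more for the final entry, a 40.3 kcal/mol barrier in free energy (low modes after Grimme, 1 M) above the reactant at its lowest located minimum at ωB97M-V/def2-TZVP//B3LYP-D3(BJ)/def2-SVP in the gas phase.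

Now keep the structures and change the method. How far does the number move? On the geometries optimised at B3LYP-D3(BJ)/def2-SVP, the saddle point's and those of the minima on both sides, the barrier in electronic energy above the reactant at its lowest located minimum in the gas phase comes to 36.6 kcal/mol at B3LYP-D3(BJ)/def2-SVP, 39.4 kcal/mol at PBE0-D3(BJ)/def2-TZVP, 43.7 kcal/mol at ωB97X-D/def2-SVP and 43.9 kcal/mol at ωB97M-V/def2-TZVP. Taking the hybrid functional with the triple-zeta basis, going from B3LYP-D3(BJ)/def2-SVP to PBE0-D3(BJ)/def2-TZVP//B3LYP-D3(BJ)/def2-SVP, in electronic energy in the gas phase, raises the barrier, counted from the reactant at its lowest located minimum, by 2.8 kcal/mol. For the remaining comparison, going from B3LYP-D3(BJ)/def2-SVP to ωB97X-D/def2-SVP//B3LYP-D3(BJ)/def2-SVP, in electronic energy in the gas phase, raises the barrier, counted from the reactant at its lowest located minimum, by 7.1 kcal/mol.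

The step ends with a reaction energy of 7.6 kcal/mol in electronic energy between the minima at the two ends of the path at B3LYP-D3(BJ)/def2-SVP in the gas phase. The path closes with a reaction energy of 8.0 kcal/mol in electronic energy between the minima at the two ends of the path at ωB97M-V/def2-TZVP//B3LYP-D3(BJ)/def2-SVP in the gas phase.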